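`CC(=O)c1cccc([C:7]2=[CH:3][C:2](=[O:10])[C:1](=[O:8])[O:6]2)c1`

Reading the drawing: C7 carries an aryl ring with an acetyl group meta to the point of attachment, C3 carries one hydrogen, and C2 and C1 are adjacent carbonyl carbons, with O10 on C2 and O8 on C1. The step as drawn: `CC(=O)c1cccc([C:7]2=[CH:3][C:2](=[O:10])[C:1](=[O:8])[O:6]2)c1>>CC(=O)c1cccc([C:7]([CH:3]=[C:2]=[O:10])=[O:6])c1.[C-:1]#[O+:8]`. The step drawn here, read from left to right, is a loss of carbon monoxide from a furan-2,3-dione to an alpha-oxoketene.

The reactant holds one heterocycle attached to the benzene ring. That heterocycle has five members. Going round it from the oxygen: O6, C7, C3, C2, C1, and back to O6. So O6 is bonded to two carbons, C7 on one side and the carbonyl carbon C1 on the other, and C7-C3 is the ring's carbon-carbon double bond. C1 has three neighbours: O6, C2 and O8. Two bonds break, O6-C1 and C1-C2, and both of them are bonds of C1. C1 leaves with O8 as carbon monoxide, the second product, and C1-O8 rises to a triple bond. In the organic product the heterocycle is gone and an open chain stands in its place. O6-C7 rises to a double bond, and C7 is now a ketone carbon bearing the aryl ring, O6 and C3. C3-C7 drops to a single bond and C2-C3 rises to a double bond. C3 keeps its hydrogen, and C2 now bears only C3 and O10: two double bonds on one carbon, the ketene end of the chain. The acetyl group and the benzene ring are drawn unchanged on both sides.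

On geometries from B3LYP-D3(BJ)/def2-SVP throughout: electronic energies in the gas phase, with barriers from the reactant at its lowest located minimum. From M06-2X/def2-TZVP to ωB97M-V/def2-TZVP this step's barrier goes from 28.9 kcal/mol to 27.7 kcal/mol: by -1.2 kcal/mol. In its class, 219 steps computed alike, the same change comes to -1.0 kcal/mol in the median and to between -1.5 kcal/mol and -0.4 kcal/mol in eight of ten: this step lies inside that span. What to allow for on a next step of this class computed alike: 0.6 kcal/mol around the barrier at M06-2X/def2-TZVP with the class's median added, as in eight of ten or more of these steps. For this step the sum is 27.9 kcal/mol and the barrier at ωB97M-V/def2-TZVP 27.7 kcal/mol: 0.2 kcal/mol apart, within the allowance.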